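Question: for the reaction `O=C1O[C@H]2[C@](O)([C@@]3([C@@H]4[C@@]([C@H]1CO[C@H](O3)C4=O)(C2)C)[C:6]#[CH:4])C.[N-:2]=[N+:9]=[N:1]Cc1ccc(cc1)F>>Fc1ccc(C[n:1]2[cH:4][c:6]([C@]34[C@]([C@H]5C[C@]6([C@@H]4C([C@@H](O3)OC[C@H]6C(O5)=O)=O)C)(O)C)[n:2][n:9]2)cc1`, what is the barrier, and how long are the two forming bonds at the transition state?

The forecaster reasoned at once that much of the barrier would lie in distorting the azide before bonding repaid the cost. The forecaster argued that the ring oxygen on the quaternary carbon next to C6 would lower the alkyne orbitals slightly and should help a little. Against this, the cage beside C6 should hinder approach at that end. The forecaster reasoned that contacts between the fluorobenzyl ring and the polar cage would bind the partners and should add somewhat to the barrier. From these points the forecaster concluded with one figure for the barrier.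

For the lengths, the forecaster reasoned that the terminal carbon C4 could approach N1 closely, since it would have no substituent to resist bending. The forecaster thought that C6 should stay farther from N2 beside its quaternary centre. It expected C4-N1 to be the shorter forming bond and C6-N2 the longer one.

The drawn structures give the frame for the answer. In the azide, N1 bears the fluorobenzyl group, N9 is the central nitrogen and N2 the terminal one. In the substrate, C4 is the alkyne carbon that bears the hydrogen, and C6 is the alkyne carbon joined to the ring system. In the product, C4-N1 and C6-N2 are new bonds, and C4, C6, N1, N9 and N2 make up the triazole ring.

The drawing shows a cycloaddition of an azide to a terminal alkyne that gives the 1,4-triazole.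

Both energies and geometries come from the neural network potential OrbMol v2. The potential imitates ωB97M-V/def2-TZVPD. Geometries and energies both include a correction from a small network taught on similar steps at the potential's target DFT level.

Barriers are counted from the complex of both partners, in gas-phase electronic energy.

For the step as a whole the computation gives a -71.3 kcal/mol reaction energy, from one end of the path to the other. The addition faces a barrier that comes to 25.5 kcal/mol. As to its height, the blind guess of 22.0 kcal/mol for the barrier turned out 3.5 kcal/mol too low. The barrier is counted from a single arrangement and conformer of the partners, and a lower one is not ruled out.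

Bond orders (Wiberg) and charges stem from GFN2-xTB.

The forming bonds appear as C4-N1 with a bond order of 0.27 in the transition structure and C6-N2 with a bond order of 0.24. The bonds of the alkyne and the azide show up as C4-C6 with a bond order of 2.58 and N9-N2 with a bond order of 2.12. The optimised structures have C4-N1 of length 1.35 Å at the end of the path and a C6-N2 distance of 1.36 Å at the end of the path.

The saddle point itself shows a C4-N1 separation of 2.11 Å at the transition state. For this bond, the forecast of 2.13 Å for C4-N1 ended up 0.02 Å too long. The other forming bond has C6-N2 measuring 2.21 Å in the transition structure. The guess of 2.24 Å for C6-N2 ended up 0.03 Å too long. Not drawn is a hydrogen bond at the end, from a hydroxyl hydrogen to N2.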